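Let us start from the bonds in `CC(=O)[C:2](C(C)=O)=[S+:3][O-:4].CS[CH:8]=[CH2:7]>>CS[C@H:8]1[C:2](C(C)=O)(C(C)=O)[S:3][O:4][CH2:7]1`. Two bonds form here: C2-C8 and O4-C7. C2-S3 drops to a single bond, and C8-C7 drops to a single bond. What do the atoms carry? C2 holds two acetyl groups, S3 has the formal positive charge, O4 has the formal negative charge, C8 bears the methylthio group, and C7 is the methylene end. The product `CS[C@@H]1COSC1(C(C)=O)C(C)=O` is a ring of five atoms. The step drawn here, read from left to right, is a 1,3-dipolar cycloaddition of a sulfine (a thiocarbonyl oxide) to an alkene. The saddle point between the two ends is the exo one, and its reacting atoms form a ring of five atoms.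

Now the questions. How high is the barrier of this step? From where do you count it? What becomes of the number when you change the level of theory?

You need a convention to begin with: unless something else is named, barriers are counted from the separated molecules and given in electronic energy, in the gas phase, at ωB97M-V/def2-TZVP//B3LYP-D3(BJ)/def2-SVP. On that footing, the calculation finds a barrier of 25.9 kcal/mol at ωB97M-V/def2-TZVP//B3LYP-D3(BJ)/def2-SVP in the gas phase, in electronic energy, above the separated molecules.

Where else can the count start? The two partners can also meet in a complex, and that complex is the minimum at the reactant end of the path. Count from that minimum and you arrive at a barrier of 33.6 kcal/mol at ωB97M-V/def2-TZVP//B3LYP-D3(BJ)/def2-SVP in the gas phase, in electronic energy, above the complex of the two partners. How far apart do the two zeros lie at the level of the geometry? Counted from the complex of the two partners the barrier in electronic energy at B3LYP-D3(BJ)/def2-SVP in the gas phase is 13.6 kcal/mol higher than counted from the separated molecules. The depth of the complex is no sharp number here: in a double-zeta basis close partners borrow each other's basis functions, and that lowers both the complex and the transition state by a few kcal/mol against the separated molecules.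

Now leave the zero alone and turn to the level of theory. What does each level give for the same saddle point? Keeping the structures of the saddle point and of the minima on both sides as B3LYP-D3(BJ)/def2-SVP gave them, the barrier in electronic energy above the separated molecules in the gas phase is 8.8 kcal/mol at B3LYP-D3(BJ)/def2-SVP, 18.0 kcal/mol at B3LYP-D3(BJ)/def2-TZVP, 24.1 kcal/mol at M06-2X/def2-TZVP, 17.9 kcal/mol at ωB97X-D/def2-SVP and 25.9 kcal/mol at ωB97M-V/def2-TZVP. How far does each one stand from the level of the geometry? Take them one at a time. From B3LYP-D3(BJ)/def2-SVP to B3LYP-D3(BJ)/def2-TZVP//B3LYP-D3(BJ)/def2-SVP the barrier, counted from the separated molecules, rises by 9.2 kcal/mol; both barriers are in electronic energy in the gas phase. Next, from B3LYP-D3(BJ)/def2-SVP to ωB97X-D/def2-SVP//B3LYP-D3(BJ)/def2-SVP the barrier, counted from the separated molecules, rises by 9.1 kcal/mol; both barriers are in electronic energy in the gas phase. And from B3LYP-D3(BJ)/def2-SVP to M06-2X/def2-TZVP//B3LYP-D3(BJ)/def2-SVP the barrier, counted from the separated molecules, rises by 15.3 kcal/mol; both barriers are in electronic energy in the gas phase.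

Where does the step lead? The step ends with a reaction energy of -21.6 kcal/mol at ωB97M-V/def2-TZVP//B3LYP-D3(BJ)/def2-SVP in the gas phase, in electronic energy, between the minima at the two ends of the path. It also shows a reaction energy of -21.7 kcal/mol at B3LYP-D3(BJ)/def2-SVP in the gas phase, in electronic energy, between the minima at the two ends of the path.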